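In the substrate, `CCc1nc(C)c(/C=C2\C(=O)N(C)c3ccc(NC(=O)[C:9]#[CH:3])cc32)[nH]1`, the alkyne is terminal: C3 carries one hydrogen, and C9 carries the carbonyl of an amide. In the fluorobenzyl azide, `Fc1ccc(C[N:6]=[N+:1]=[N-:4])cc1`, N6 carries the benzylic methylene group, N1 is the central nitrogen with the formal positive charge, and N4 is the terminal nitrogen with the formal negative charge. In the product, `CCc1nc(C)c(/C=C2\C(=O)N(C)c3ccc(NC(=O)[c:9]4[cH:3][n:6](Cc5ccc(F)cc5)[n:1][n:4]4)cc32)[nH]1`, C3-N6 and C9-N4 are new bonds, and C3, C9, N6, N1 and N4 make up the triazole ring.

Read left to right, the step is a cycloaddition of an azide to a terminal alkyne that gives the 1,4-triazole.

The forecaster had the structures, the changing bonds, the method and the questions, but no number. The forecaster reasoned that the carbonyl would make the alkyne electron-poor and would concentrate its acceptor orbital on C3. It reasoned that the highest filled orbital of the azide would have its largest weight on N6. The forecaster expected the pairing of N6 with C3 to dominate, so C3-N6 should be the shorter forming bond at the transition state and C9-N4 should be the longer one. The forecaster reasoned that the main cost of the barrier would be bending the azide and the alkyne out of linearity. The forecaster expected carbonyl activation to reduce the barrier. The forecaster judged that dispersion contact between the large aromatic partners should reduce it further.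

A neural network potential named OrbMol v2 supplied both energies and geometries. The potential was trained to match ωB97M-V with def2-TZVPD. A small network taught on like steps at the potential's target DFT level corrected geometries and energies alike. Barriers are counted from the separate molecules, in gas-phase electronic energy.

How far apart are the reacting atoms at the transition state? The computed structure shows C3-N6 measuring 2.10 Å and C9-N4 at 2.23 Å at the saddle. On the bond at C3, the forecast of 2.05 Å for C3-N6 was 0.05 Å too short. The forecast of 2.30 Å for C9-N4 lay 0.07 Å too long.

GFN2-xTB provided the Wiberg bond orders and the charges. Between the reacting atoms the structure has a C3-N6 bond order of 0.26 at the saddle and a C9-N4 bond order of 0.24. Within the former alkyne and azide units it shows a C3-C9 bond order of 2.56, an N6-N1 bond order of 1.48 and an N1-N4 bond order of 2.09.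

How high is the step? The calculation arrives at a 16.2 kcal/mol barrier. The blind guess of 15.0 kcal/mol for the barrier was 1.2 kcal/mol too low. The barrier rests on one initial conformer.

The product side has a C3-N6 distance of 1.34 Å in the path's last minimum and a C9-N4 distance of 1.36 Å at the path's product end. The step closes with an energy change of -83.5 kcal/mol between the separated, relaxed molecules of both sides.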